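`CCC(=O)/[CH:4]=[CH:10]/[CH:1]=[CH:3]\[CH:6]=[C:9]=[O:2]`

The question is what happens along the path when this chain closes its ring, how high the barrier is and where the transition state lies.

A propanoyl group sits on C4 at one end of the chain, and C4 also bears a hydrogen. The other end is the ketene unit, in which C9 is doubly bonded to both C6 and O2. Between these ends lie C10, C1, C3 and C6, each with one hydrogen. With these labels the reaction is `CCC(=O)/[CH:4]=[CH:10]/[CH:1]=[CH:3]\[CH:6]=[C:9]=[O:2]>>CCC(=O)[C@@H:4]1[CH:10]=[CH:1][CH:3]=[CH:6][C:9]1=[O:2]`.

As drawn, from left to right, this step is a six-electron ring closure of a dienylketene to a cyclohexa-2,4-dienone.

The chain as drawn has the double bonds C10-C4, C3-C1 and C9-C6, which alternate with the single bonds C1-C10 and C6-C3. The drawn product holds a six-membered ring. One bond forms, C9-C4, and none breaks. C10-C4 drops to a single bond, C3-C1 drops to a single bond, and C9-C6 drops to a single bond. C1-C10 rises to a double bond, and C6-C3 rises to a double bond. In the drawn product C9 carries O2 as a ring ketone, and C4, now a ring atom, still bears the propanoyl group.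

From the structures alone one would expect the ketene end to make this closure easy. The forecaster reasoned that C9 was electron-poor and open to C4 in its linear array. Partial bonding would then set in while the chain was still close to planar. Turning a reactive ketene into an ordinary ring ketone should release a great deal of energy, and that driving force should place the transition state toward the reactant side. The forecaster concluded that the transition state would be early. The propanoyl group on C4 should raise the barrier slightly, since its conjugation with the double bond would be partly lost as C4 became tetrahedral. It should also draw electron density away from C4, the atom meant to attack C9. The forecaster judged that the ease of ketene closure would outweigh this cost. With one bond forming and none breaking, one would expect a single event through one transition state, with a smooth profile and no hidden intermediate.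

Now the path itself, from the reactant end toward the product end. Energies enter here, and energies are given in electronic energy at B3LYP-D3(BJ)/def2-SVP in the gas phase, unless something else is named, and a barrier is counted from the minimum at the reactant end of the path. For the new bond along the path, the charges are IAO charges and the bond orders are of Wiberg's kind, in the IAO basis.

The atoms to watch are C9 and C4, the two ends of the new bond. At 25% of the stretch of the path in which the bonds change the electronic energy at B3LYP-D3(BJ)/def2-SVP in the gas phase is 5.3 kcal/mol above the minimum at the reactant end of the path, with C9-C4 at 2.37 Å (bond order 0.17).

Where does the transition state lie on that stretch? The transition state lies at 35% of the stretch of the path in which the bonds change.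

How high does it stand? The calculation gives a barrier of 5.8 kcal/mol in electronic energy above the minimum at the reactant end of the path at B3LYP-D3(BJ)/def2-SVP in the gas phase, and beside it stands a barrier of 9.1 kcal/mol in electronic energy above the minimum at the reactant end of the path at ωB97M-V/def2-TZVP//B3LYP-D3(BJ)/def2-SVP in the gas phase. The blind forecast of 17.0 kcal/mol for the barrier in electronic energy above the minimum at the reactant end of the path at B3LYP-D3(BJ)/def2-SVP in the gas phase lies 11.2 kcal/mol over the calculated value. As to the place of the saddle point, the blind forecast that the transition state would be early holds: judged by how far the bond changes have come, the transition state is early.

Then the eye returns to C9 and C4 on the product side of the saddle point. At 51% of the stretch of the path in which the bonds change the electronic energy at B3LYP-D3(BJ)/def2-SVP in the gas phase is 3.6 kcal/mol above the minimum at the reactant end of the path, with C9-C4 at 2.10 Å (bond order 0.46). The point at 51% of that stretch is not the path's end: its energy stands 27.1 kcal/mol above the minimum at the product end of the path. For the step as drawn, the calculation arrives at a reaction energy of -23.5 kcal/mol in electronic energy between the minima at the two ends of the path at B3LYP-D3(BJ)/def2-SVP in the gas phase.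

How many stages does the path have? The blind forecast that the path would run in one stage holds: the path runs in one stage.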